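`N#Cc1ccc([C@H:3]([CH3:2])[O:9][CH:6]=[O:5])cc1`

Look at C3 in `N#Cc1ccc([C@H:3]([CH3:2])[O:9][CH:6]=[O:5])cc1>>N#Cc1ccc([CH:3]=[CH2:2])cc1.[O:9]=[CH:6][OH:5]`: it carries a hydrogen, the methyl carbon C2, a benzene ring with a cyano group in the para position, and the ester oxygen O9. O9 is bonded to C6, and C6 carries a double bond to O5. C2 holds H2.

As drawn, from left to right, this step is an ester pyrolysis (syn elimination of an acid from a carboxylic or carbonic ester).

What has to change? H2-O5 forms, while H2-C2 and C3-O9 break. C2-C3 rises to a double bond, O9-C6 rises to a double bond, and C6-O5 drops to a single bond. The reacting atoms C2, C3, O9, C6, O5 and H2 form a ring of six atoms at the transition state.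

What would you expect from these structures? The forecaster reasoned that the benzylic carbon C3 would stabilise developing positive charge. It expected the forming double bond to be conjugated with the ring, which should lower the barrier. The forecaster thought the cyano group would weaken that benzylic help somewhat. The forecaster judged that formate esters would be the easiest simple esters to eliminate. It expected a barrier somewhat under that of a plain aliphatic ester. The forecaster reasoned that the step would trade a carbon-oxygen bond and a carbon-hydrogen bond for a carbon-carbon pi bond and an oxygen-hydrogen bond. It expected the conjugated styrene to gain some stabilisation. It expected the reaction energy to come out slightly positive.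

So how high is the saddle point? The level is ωB97M-V/def2-TZVP//B3LYP-D3(BJ)/def2-SVP in the gas phase and the energies are given in electronic energy, unless something else is named; a barrier is counted from the reactant at its lowest located minimum. The calculation arrives at a barrier in electronic energy above the reactant at its lowest located minimum at ωB97M-V/def2-TZVP//B3LYP-D3(BJ)/def2-SVP in the gas phase that comes to 50.7 kcal/mol. The blind forecast of 42.0 kcal/mol for the barrier in electronic energy above the reactant at its lowest located minimum at ωB97M-V/def2-TZVP//B3LYP-D3(BJ)/def2-SVP in the gas phase lies 8.7 kcal/mol under the calculated value.

Is that the only number you can call the barrier? Zero-point energy is the vibrational energy that a molecule keeps even at absolute zero. With that term included, you have a barrier in electronic energy with zero-point energy above the reactant at its lowest located minimum at ωB97M-V/def2-TZVP//B3LYP-D3(BJ)/def2-SVP in the gas phase that comes to 46.3 kcal/mol. Next comes a barrier in enthalpy above the reactant at its lowest located minimum at ωB97M-V/def2-TZVP//B3LYP-D3(BJ)/def2-SVP in the gas phase that comes to 46.3 kcal/mol. Then you reach a barrier in free energy (harmonic, 1 atm) above the reactant at its lowest located minimum at ωB97M-V/def2-TZVP//B3LYP-D3(BJ)/def2-SVP in the gas phase that comes to 46.1 kcal/mol. Seen as a shift, going from electronic energy to free energy (harmonic, 1 atm) at B3LYP-D3(BJ)/def2-SVP in the gas phase lowers the barrier, counted from the reactant at its lowest located minimum, by 4.6 kcal/mol. Treating the low modes differently gives a barrier in free energy (low modes after Grimme, 1 atm) above the reactant at its lowest located minimum at ωB97M-V/def2-TZVP//B3LYP-D3(BJ)/def2-SVP in the gas phase that comes to 46.2 kcal/mol. And the standard state? Here you read a barrier in free energy (harmonic, 1 M) above the reactant at its lowest located minimum at ωB97M-V/def2-TZVP//B3LYP-D3(BJ)/def2-SVP in the gas phase that comes to 46.1 kcal/mol. With both changes in place, there stands a barrier in free energy (low modes after Grimme, 1 M) above the reactant at its lowest located minimum at ωB97M-V/def2-TZVP//B3LYP-D3(BJ)/def2-SVP in the gas phase that comes to 46.2 kcal/mol.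

From where do you count? The path starts at a minimum of its own, and the calculation has a barrier in electronic energy above the minimum at the reactant end of the path at ωB97M-V/def2-TZVP//B3LYP-D3(BJ)/def2-SVP in the gas phase that comes to 47.9 kcal/mol.

Where does the step lead? The path ends with a reaction energy of 9.5 kcal/mol in electronic energy between the minima at the two ends of the path at ωB97M-V/def2-TZVP//B3LYP-D3(BJ)/def2-SVP in the gas phase. The geometry method gives a reaction energy of 8.7 kcal/mol in electronic energy between the minima at the two ends of the path at B3LYP-D3(BJ)/def2-SVP in the gas phase. The products show a reaction energy of 17.9 kcal/mol in electronic energy between the separate, relaxed molecules of the two sides at ωB97M-V/def2-TZVP//B3LYP-D3(BJ)/def2-SVP in the gas phase. The blind forecast of 8.0 kcal/mol for the reaction energy in electronic energy between the separate, relaxed molecules of the two sides at ωB97M-V/def2-TZVP//B3LYP-D3(BJ)/def2-SVP in the gas phase lies 9.9 kcal/mol under the calculated value.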